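`[cH:4]1[cH:2][n:3][n:1][cH:8][n:9]1.CC(C)(C)OC(=O)[CH:7]=[CH2:5]>>CC(C)(C)OC(=O)[C@H:7]1[C@@H:8]2[N:1]=[N:3][C@@H:2]([CH:4]=[N:9]2)[CH2:5]1`

`[cH:4]1[cH:2][n:3][n:1][cH:8][n:9]1.CC(C)(C)[CH:7]=[CH2:5]>>CC(C)(C)[C@H:7]1[C@@H:8]2[N:1]=[N:3][C@@H:2]([CH:4]=[N:9]2)[CH2:5]1`

The pair shown is made of two reactions of a single class: each time, from left to right as drawn, a Diels-Alder reaction of an azine with an alkene or allene.

Both the tert-butoxycarbonyl member and the tert-butyl member have the same ring on the left-hand side: a six-membered triazine with its atoms in the order C4, C2, N3, N1, C8, N9 and back to C4. Beside it stands an alkene with a methylene end, C5, and a substituted end, C7. The right-hand side of each reaction is a single bicyclic molecule. Two bonds form, C2-C5 and C8-C7, at ring carbons that lie opposite each other. C2 and C8 are now the bridgeheads, joined by three bridges of two atoms each: N3 and N1, C4 and N9, C5 and C7. C5-C7 drops to a single bond. In the old ring, the drawing now has double bonds at N3-N1 and C4-N9, and single bonds at C2-N3, N1-C8, C4-C2 and C8-N9. No pair of bonded atoms comes fully apart in the drawing.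

The one group changed from member to member is the group on C7. In the tert-butoxycarbonyl member, C7 carries a tert-butoxycarbonyl group through its carbonyl carbon. In the tert-butyl member, C7 carries a tert-butyl group through its central carbon. On the left-hand side this group sits on an alkene carbon. On the right-hand side it sits on a bridge carbon bonded to C5 and C8. On both sides, then, it stands directly on an atom whose bonds change.

The reaction energies compared are electronic ones, from the single level B3LYP-D3(BJ)/def2-SVP; lower means further towards the negative; at 1.0 kcal/mol or less apart, two reaction energies are too close to call; the four numbers rest on the structures optimised in the gas phase; right-hand side less left-hand side, taken between the separate, relaxed molecules of the two sides: that is either member's reaction energy.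

The tert-butoxycarbonyl member has a reaction energy of -16.9 kcal/mol in the gas phase, the tert-butyl member one of -15.5 kcal/mol: the tert-butoxycarbonyl member is lower in reaction energy by 1.4 kcal/mol.

In a conductor-like polarizable continuum model of acetonitrile, -14.9 kcal/mol is computed as the reaction energy of the tert-butoxycarbonyl member, -14.6 kcal/mol as that of the tert-butyl member; with a difference of 0.3 kcal/mol no lower member is named.

Subtracting the tert-butoxycarbonyl member's reaction energy from the tert-butyl member's gives the energy of a formal exchange: the tert-butyl member's reaction forwards, the tert-butoxycarbonyl member's backwards.

From the gas phase to the conductor-like model of acetonitrile, +2.0 kcal/mol is the shift of the tert-butoxycarbonyl member's reaction energy and +0.9 kcal/mol that of the tert-butyl member's; the difference reads +1.4 kcal/mol in the gas phase and +0.3 kcal/mol in the conductor-like model of acetonitrile and so changes by 1.1 kcal/mol.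

From 277 reactions of this class 319 pairs were formed and counted: the median shift of a reaction energy is 1.5 kcal/mol in size, the median change of a difference 0.7 kcal/mol; eight in ten differences change by 1.3 kcal/mol or less; for the 233 pairs that can be ranked in the gas phase, the ranking in the conductor-like model of acetonitrile is the same in 207, reversed in none and too close to call in 26; this pair was itself counted for the class.

Looking ahead to the next pair of this class, no correction is applied: the difference in the gas phase is taken over in the conductor-like model of acetonitrile, and eight times out of ten that misses by 1.3 kcal/mol or less; the ranking is kept in 207 of 233 ranked pairs; a difference changes by 0.7 kcal/mol in the median, a reaction energy on its own shifts by 1.5 kcal/mol: at least twice as much; the 1.3 kcal/mol reflects how the differences scatter, not how accurate the continuum model is.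

This pair's own difference changes by 1.1 kcal/mol between the two settings, within the rule's 1.3 kcal/mol; in the gas phase the lower reaction energy belongs to the tert-butoxycarbonyl member; in the conductor-like model of acetonitrile the call is too close.

How often such an estimate holds was counted on some computed cases of the class; for further cases it may hold less often.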